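The first thought on seeing the two structures would go to their ends: a carbon at each end of a three-atom chain in one, and a carbon at each end of a triple bond in the other. Drawn out with labels on the reacting atoms, the step is `O=[N+]([O-])c1ccc([C:9]#[N+:7][CH2-:6])cc1.CS[C:8]#[CH:3]>>CS[C:8]1=[CH:3][CH2:6][N:7]=[C:9]1c1ccc([N+](=O)[O-])cc1`.

The step drawn here, read from left to right, is a 1,3-dipolar cycloaddition of a nitrile ylide to an alkyne.

Partner A is `[CH2-:6][N+:7]#[C:9]c1ccc([N+](=O)[O-])cc1`, which bears C6, N7 and C9, and partner B is `[CH:3]#[C:8]SC`, which bears C3 and C8. Two new carbon-carbon bonds form, C9-C8 and C6-C3, and they close a five-membered ring. C9-N7 and C8-C3 are drawn as triple bonds on the left and as double bonds on the right.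

Which of the two new contacts would tighten faster, and how would the barrier and the saddle point look? The forecaster reasoned that C6 would act as the electron-rich end of the dipole. It argued that the nitrophenyl group would make C9 the electrophilic end. The sulfur lone pair should push density onto the remote carbon C3 and leave C8 the poorer donor. The forecaster concluded that the main interaction would run between C6 and C3. That contact should be short at the saddle point, while C9-C8 should remain a long-range contact.

The forecaster judged the dipole very reactive and the alkyne a good match for it, and it concluded that the electronic part of the barrier would be low. The forecaster reasoned that the joining of two molecules into one would cost entropy and add to the free energy of the barrier. The forecaster pictured one bond partly formed and the other barely begun, with little change of geometry in the partners, and it concluded that the transition state would lie early.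

How high is the barrier? Unless the sentence names something else, read every energy as free energy (low modes after Grimme, 1 M) at ωB97M-V/def2-TZVP on geometries from B3LYP-D3(BJ)/def2-SVP in the gas phase and every barrier as measured from the separated molecules. The calculation gives a barrier that comes to 16.2 kcal/mol above the separated molecules, in free energy (low modes after Grimme, 1 M) at ωB97M-V/def2-TZVP//B3LYP-D3(BJ)/def2-SVP in the gas phase. The blind forecast of 19.0 kcal/mol for the barrier in free energy (low modes after Grimme, 1 M) above the separated molecules at ωB97M-V/def2-TZVP//B3LYP-D3(BJ)/def2-SVP in the gas phase turned out 2.8 kcal/mol too high. For the step as a whole, the computed figure is a -79.4 kcal/mol reaction energy between the separate, relaxed molecules of the two sides, in free energy (low modes after Grimme, 1 M) at ωB97M-V/def2-TZVP//B3LYP-D3(BJ)/def2-SVP in the gas phase.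

What does reaching the saddle point ask of each partner? The electronic distortion energy of partner A at B3LYP-D3(BJ)/def2-SVP in the gas phase, 9.3 kcal/mol, is larger than that of partner B, 5.5 kcal/mol. Set against that cost stands an electronic interaction energy of -13.4 kcal/mol between the two distorted partners at the transition state at B3LYP-D3(BJ)/def2-SVP in the gas phase.

What do the frontier orbitals and the charges show? Among the orbitals, the gap from the HOMO of partner A to the LUMO of partner B at B3LYP-D3(BJ)/def2-SVP, 5.8 eV, is larger than the gap from the HOMO of partner B to the LUMO of partner A at B3LYP-D3(BJ)/def2-SVP, 3.5 eV. The bond orders are of Wiberg's kind, in the IAO basis and the charges are IAO charges, at B3LYP-D3(BJ)/def2-SVP. Partner A has given up 0.12 e of charge at the transition state, and partner B has taken up 0.12 e of charge at the transition state.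

How far apart are the atoms of the new bonds at the saddle point? The optimised structure has C9-C8 measuring 2.50 Å at the transition state. The forecast of 2.55 Å for C9-C8 turned out 0.05 Å too long, which counts as a hit. The other end of partner A shows C6-C3 measuring 2.43 Å. The forecast of 2.20 Å for C6-C3 turned out 0.23 Å too short. For scale, the product end of the path has C9-C8 measuring 1.50 Å at the product end of the path and C6-C3 measuring 1.50 Å.

Where on the path does the saddle point stand? Along the path the bonds change in one stage. The forming bonds stand at a C9-C8 bond order of 0.17 at the transition state and a C6-C3 bond order of 0.22. The bonds already present in the partners stand at a C9-N7 bond order of 2.08, a C8-C3 bond order of 2.57 and a C6-N7 bond order of 1.46. C9-C8 has made 16% of its change in bond order, and C6-C3 has made 21% of its change in bond order. The two forming bonds have made 18% of their change in bond order on average. The blind forecast that the transition state would be early holds: the transition state is early.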